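The cyanomethyl member is `[CH2:2]=[NH+:6][CH2-:3].C[C:5](CC#N)=[CH2:7]>>C[C@@:5]1(CC#N)[CH2:3][NH:6][CH2:2][CH2:7]1`, and the difluoromethyl member is `[CH2:2]=[NH+:6][CH2-:3].C[C:5](C(F)F)=[CH2:7]>>C[C@:5]1(C(F)F)[CH2:3][NH:6][CH2:2][CH2:7]1`. The pair shown is made of two reactions of a single class: from left to right as drawn, a 1,3-dipolar cycloaddition of an azomethine ylide to an alkene each time.

Both left-hand sides hold the same azomethine ylide, in which N6 is double-bonded to C2 and single-bonded to C3, with a positive formal charge on N6 and a negative one on C3. Beside it stands an alkene with the double bond C7-C5: C7 is a terminal methylene, and C5 carries a methyl group and the group that varies. Each right-hand side is one molecule, a saturated five-membered ring of C5, C3, N6, C2 and C7, with a hydrogen on N6 and no formal charges. Two bonds form, C2-C7 and C3-C5. C2-N6 and C7-C5 each drop to a single bond. The changed group is cyanomethyl in the cyanomethyl member and difluoromethyl in the difluoromethyl member. On both sides it stands directly on C5, an atom whose bonds change: an alkene carbon on the left, a ring carbon on the right.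

Neither kind of energy has structures of its own: structures and harmonic frequencies are those of B3LYP-D3(BJ)/def2-SVP; right-hand side less left-hand side, taken between the separate, relaxed molecules of the two sides: that is either member's reaction energy; lower means further towards the negative; at 1.0 kcal/mol or less apart, two reaction energies are too close to call; the four reaction energies are computed at B3LYP-D3(BJ)/def2-SVP for the gas phase; each free energy is that of ideal gases at 1 atm and 298.15 K; where two molecules become one, the free motion of two is traded for vibration in one, and the entropy so lost puts the reaction energy in free energy above the electronic one. Taken in electronic energy, the reaction energy is -66.7 kcal/mol in the cyanomethyl member's case and -68.2 kcal/mol in the difluoromethyl member's, so that the difluoromethyl member lies 1.5 kcal/mol lower. In free energy, -47.4 kcal/mol is computed as the reaction energy of the cyanomethyl member, -48.8 kcal/mol as that of the difluoromethyl member: the difluoromethyl member is lower in reaction energy by 1.4 kcal/mol. The difference, the difluoromethyl member's reaction energy less the cyanomethyl member's, is itself a reaction energy: that of a formal exchange, the difluoromethyl member's reaction run forwards and the cyanomethyl member's run backwards. Between electronic energy and free energy the shifts in reaction energy are +19.3 kcal/mol for the cyanomethyl member, +19.4 kcal/mol for the difluoromethyl member; the difference between the two changes by 0.1 kcal/mol, from -1.5 kcal/mol to -1.4 kcal/mol. For 381 pairs from 354 reactions of the class, a pair's difference changes by a median of 0.5 kcal/mol, against 18.6 kcal/mol for a reaction energy alone, both as sizes; in eight pairs out of ten the change is 1.0 kcal/mol or less; a lower member can be named in electronic energy in 298 pairs: in free energy the same member is lower in 278, the other in none, and the call is too close in 20; this pair was itself counted. Given a further pair from this class, no correction is applied: the difference in electronic energy is taken over in free energy, and eight times out of ten that misses by 1.0 kcal/mol or less; in 278 of the 298 ranked pairs the lower member stays the same; single reaction energies are shifted at least twice as much, 18.6 kcal/mol against 0.5 kcal/mol in the median; the 1.0 kcal/mol reflects how the differences scatter, not how accurate the harmonic treatment is. The rule, applied to this pair, misses by 0.1 kcal/mol, within the 1.0 kcal/mol allowed; in electronic energy as in free energy, the lower reaction energy belongs to the difluoromethyl member.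

How often such an estimate holds was counted on some computed cases of the class; for further cases it may hold less often.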